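In the reaction `O=[C:3]1[CH2:8][C:6](Cl)=[C:4](c2ccccc2)[CH2:1][O:7]1>>O=[C:3]=[O:7].Cl[C:6](=[CH2:8])[C:4](c1ccccc1)=[CH2:1]`, the reactant bears a chlorine atom on C6 and a phenyl group on C4, and these two carbons share the ring double bond. The step drawn here, read from left to right, is a retro-hetero-Diels-Alder loss of carbon dioxide from a 3,6-dihydro-2-pyranone to a diene. The reactant is a six-membered ring made up of C3, C8, C6, C4, C1 and O7. C3 is the carbonyl carbon of a cyclic ester: it carries the exocyclic oxygen by a double bond and is joined to the ring oxygen O7 by a single bond. On its other side C3 is bonded to C8, a methylene carbon with two hydrogens and no other group. C8 is attached to C6, the carbon with the chlorine atom. C1 is the other methylene carbon, and it is joined to O7 and to C4, the carbon with the phenyl group. Each of the two substituted ring carbons thus has a methylene neighbour: C6 sits next to C8, and C4 sits next to C1.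

The six ring atoms divide into C3 and O7 on one side and the chain of C8, C6, C4 and C1 on the other. Two bonds break: C8-C3 breaks, and C1-O7 breaks. One molecule goes to two. C3, O7 and the carbonyl oxygen leave as carbon dioxide, in which O7-C3 rises to a double bond. The four carbons that remain make up the diene. In it, C8-C6 rises to a double bond, C4-C1 rises to a double bond, and C6-C4 drops to a single bond. The chlorine atom stays on C6 and the phenyl group stays on C4, and these are now the two inner carbons of the diene. C8 and C1 are its methylene ends and carry two hydrogens on each side of the arrow. Each breaking bond joins a methylene carbon to an atom of the departing unit, C8 to C3 and C1 to O7. The two differ in kind: C8-C3 is a carbon-carbon bond and C1-O7 is a carbon-oxygen bond.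

A bond's progress is the share made of its change in Wiberg bond order from end to end of the path; the energies, electronic, in the gas phase, at B3LYP-D3(BJ)/def2-SVP, count from the minimum at the reactant end of the path. The barrier comes to 40.3 kcal/mol, the reaction energy to -0.1 kcal/mol. The saddle point has C8-C3 at 1.77 Å (bond order 0.61) and C1-O7 at 2.20 Å (bond order 0.27). On the mean the two breaking bonds have come 54% of their way at the saddle point; the 409 steps of its class computed alike show a median of 53%, eight of ten between 50% and 56%: this step lies inside that span. Halved at the median of their reaction energies, -0.4 kcal/mol, these steps show a median of 53% at the saddle points of the half with the lower reaction energies and of 54% in the other half: within a point of each other: in this class the two halves do not part; this step is of the half with the higher reaction energies. Beside two other classes computed alike, from the most downhill on, each with its median reaction energy and the median of how far the bonds have come at its saddle points: 65 steps of the kind a loss of carbon dioxide from a dioxazolone to an isocyanate (the Lossen type): -46.0 kcal/mol, 45%; 53 steps of the kind a [2+2] cycloaddition of a ketene with an alkene to a cyclobutanone: -28.4 kcal/mol, 41%; this step's own class, 409 steps: -0.4 kcal/mol, 53%. Over the steps of this step's class the bond in C8-C3's place is the further along at the saddle point in 0 of every 100, the one in C1-O7's place in 100; in 0 the two are level or no call can be made; in this step C1-O7 is the further along. Within 3 points of the median of this step's class: there lie eight of ten or more of its steps, and so much a next step of the class has to allow for.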